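Both reactions join the anhydride `O=C1[CH:1]=[CH:5]C(=O)O1` to a diene that carries one group at its end: a methylthio group in `[CH2:7]=[CH:8]/[CH:3]=[CH:9]/SC` and a methyl group in `[CH2:7]=[CH:8]/[CH:3]=[CH:9]/C`. That group sits on C9, an atom that gains a bond, whereas the other end of the diene, C7, is a plain methylene end. On the anhydride, the reacting carbons C1 and C5 each bear a carbonyl group of the ring. Two bonds form, C7-C1 and C9-C5. In the same step C1-C5, C7-C8 and C3-C9 each drop to a single bond, and C8-C3 rises to a double bond.

From these structures the forecaster reasoned that the methyl group would give the diene a small push of electron density. It expected the sulfur lone pair of the methylthio group to conjugate directly with the diene and to give a much stronger donation. That donation should narrow the frontier orbital gap to the anhydride and should bring the barrier down noticeably. The forecaster judged that the larger group at C9 would take back part of that gain. The forecaster concluded that the methylthio member should have the lower barrier, and it guessed a size for the gap between the two.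

What follows is electronic energy at ωB97M-V/def2-TZVP on geometries from B3LYP-D3(BJ)/def2-SVP in the gas phase wherever nothing else is named, with each barrier counted from the separated molecules. On the order of the two barriers, the blind forecast that the methylthio member would have the lower barrier holds: the barrier in electronic energy above the separated molecules at ωB97M-V/def2-TZVP//B3LYP-D3(BJ)/def2-SVP in the gas phase for the methyl member, 11.1 kcal/mol, is higher than that for the methylthio member, 9.2 kcal/mol. The blind forecast of 2.5 kcal/mol for the gap by which the methylthio member would lie below the other, both barriers taken in electronic energy above the separated molecules at ωB97M-V/def2-TZVP//B3LYP-D3(BJ)/def2-SVP in the gas phase, came out 0.6 kcal/mol too large, which counts as a hit. Set side by side, the barrier in electronic energy above the separated molecules at ωB97M-V/def2-TZVP//B3LYP-D3(BJ)/def2-SVP in the gas phase of the methylthio member lies 1.9 kcal/mol below that of the methyl member.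

The next question concerns the two transition states, both endo, with the reacting atoms in a ring of six. Bond orders are Wiberg bond orders in the IAO basis, at B3LYP-D3(BJ)/def2-SVP. The place to start is C9, which carries the group, and its new bond to C5. For this bond, the share of its change in bond order that C9-C5 has made at the transition state of the methyl member, 29%, is larger than that at the transition state of the methylthio member, 21%. The other new bond joins the methylene end C7 to C1. Here the share of its change in bond order that C7-C1 has made at the transition state of the methyl member, 36%, is smaller than that at the transition state of the methylthio member, 48%. Within the methylthio member the two bonds can be set against each other. At the transition state of the methylthio member, C9-C5 is less advanced than C7-C1. For the two forming bonds as a pair, the mean share of their change in bond order that the two forming bonds have made at the transition state of the methyl member, 33%, and that at the transition state of the methylthio member, 35%, are about the same. As for how evenly they change, the synchronicity at the transition state of the methyl member, 0.90, is larger than that at the transition state of the methylthio member, 0.61. The transition state is early in both members.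

At the end of the step stand the adducts `CS[C@H]1C=CC[C@H]2C(=O)OC(=O)[C@@H]12` and `C[C@@H]1C=CC[C@@H]2C(=O)OC(=O)[C@H]12`, and the reaction energy in electronic energy between the separate, relaxed molecules of the two sides at ωB97M-V/def2-TZVP//B3LYP-D3(BJ)/def2-SVP in the gas phase for the methyl member, -45.3 kcal/mol, is lower than that for the methylthio member, -42.9 kcal/mol.

Does the progress of C7-C1 go along with the barrier in this pair?

In this pair the lower barrier in electronic energy above the separated molecules at ωB97M-V/def2-TZVP//B3LYP-D3(BJ)/def2-SVP in the gas phase goes with the larger share of its change in bond order that C7-C1 has made at the transition state.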